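Which carbon of the triple bond ends up on the carbonyl carbon when `O=C=C(Cl)Cl` meets `FC(F)(F)C#CC1OCCO1`, and how high is the barrier each way?

Let us begin with the drawings. In `O=[C:3]=[C:9](Cl)Cl`, C3 carries the oxygen and is double-bonded to C9, and C9 carries both chlorines. In `FC(F)(F)[C:6]#[C:5]C1OCCO1`, C6 and C5 are joined by the triple bond: C6 carries the trifluoromethyl group, and C5 carries the ring with two oxygens. We will call C5 the heavier-group carbon and C6 the lighter-group carbon.

Two new bonds have to form, and there are two ways to pair the ends. If the heavier-group carbon goes to the carbonyl carbon, the reaction is `O=[C:3]=[C:9](Cl)Cl.FC(F)(F)[C:6]#[C:5]C1OCCO1>>O=[C:3]1[C:9](Cl)(Cl)[C:6](C(F)(F)F)=[C:5]1C1OCCO1`: C3-C5 forms and C9-C6 forms. If the lighter-group carbon goes there, the reaction is `O=[C:3]=[C:9](Cl)Cl.FC(F)(F)[C:6]#[C:5]C1OCCO1>>O=[C:3]1[C:9](Cl)(Cl)[C:5](C2OCCO2)=[C:6]1C(F)(F)F`: C3-C6 forms and C9-C5 forms. Both products are four-membered rings, `O=[C:3]1[C:5](C2OCCO2)=[C:6](C(F)(F)F)[C:9]1(Cl)Cl` and `O=[C:3]1[C:6](C(F)(F)F)=[C:5](C2OCCO2)[C:9]1(Cl)Cl`. In each of them, C9-C3 drops to a single bond and C5-C6 drops to a double bond.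

Three questions stay open. How far has each new bond come at each transition state? How high is each barrier, counted from the same separated molecules? And where do the two transition states differ?

Take the bonds, with a word on the terms: the bond orders are of Wiberg's kind, in the IAO basis and the charges are IAO charges, at B3LYP-D3(BJ)/def2-SVP. Follow the path that joins C5 to C3. C3-C5 has made 49% of its change in bond order at the transition state of the heavier-group carbon to carbonyl carbon path, and C9-C6 has made 12% of its change in bond order. Now follow the path that joins C6 to C3. C3-C6 has made 41% of its change in bond order at the transition state of the lighter-group carbon to carbonyl carbon path, and C9-C5 has made 9% of its change in bond order.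

Energies come next, and the setting, unless another is named: electronic energy, ωB97M-V/def2-TZVP//B3LYP-D3(BJ)/def2-SVP, the gas phase, with a barrier measured from the separated molecules. Set the two barriers side by side: from the lighter-group carbon to carbonyl carbon path to the heavier-group carbon to carbonyl carbon path the barrier in electronic energy above the separated molecules at ωB97M-V/def2-TZVP//B3LYP-D3(BJ)/def2-SVP in the gas phase goes up by 4.4 kcal/mol, from 17.3 kcal/mol to 21.7 kcal/mol. On these barriers, the lighter-group carbon to carbonyl carbon path is favoured over the heavier-group carbon to carbonyl carbon path, of the paths computed. What about the two products themselves? The reaction energy in electronic energy between the separate, relaxed molecules of the two sides at ωB97M-V/def2-TZVP//B3LYP-D3(BJ)/def2-SVP in the gas phase on the lighter-group carbon to carbonyl carbon path, -58.4 kcal/mol, and that on the heavier-group carbon to carbonyl carbon path, -58.0 kcal/mol, are about the same.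

Now to the transition states. Start with the two carbons that came from `O=[C:3]=[C:9](Cl)Cl`: the charge on C9 at the transition state of the lighter-group carbon to carbonyl carbon path, -0.19 e, and that at the transition state of the heavier-group carbon to carbonyl carbon path, -0.19 e, are about the same, and the charge on C3 at the transition state of the heavier-group carbon to carbonyl carbon path, 0.33 e, is more positive than that at the transition state of the lighter-group carbon to carbonyl carbon path, 0.30 e. The carbons of the triple bond come next, with C6 with a charge of -0.08 e at the transition state of the lighter-group carbon to carbonyl carbon path and C5 with a charge of 0.08 e. Across the fork stand C5 with a charge of -0.02 e at the transition state of the heavier-group carbon to carbonyl carbon path and C6 with a charge of -0.01 e.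

Which new bond has come further on each path? At the transition state of the lighter-group carbon to carbonyl carbon path, C3-C6 is further along than C9-C5, and at the transition state of the heavier-group carbon to carbonyl carbon path, C9-C6 is less advanced than C3-C5. And where along the path do the two saddle points stand? The transition state is early in both paths.

A second pair of barriers comes from the level of the geometries: the barrier in electronic energy above the separated molecules at B3LYP-D3(BJ)/def2-SVP in the gas phase on the lighter-group carbon to carbonyl carbon path, 10.1 kcal/mol, is lower than that on the heavier-group carbon to carbonyl carbon path, 12.0 kcal/mol.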